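`[H]/N=[C:4](\C)[N+:2](=O)[C:1]([O-:9])=[CH2:8]`

The reacting carbon C4 carries a methyl group and a doubly bonded imine nitrogen with its hydrogen, and its third bond runs to N2, a nitrogen with a formal positive charge and a doubly bonded oxygen; the neighbour of N2 on its other side is C1, which bears the negatively charged oxygen O9 and the methylene end C8: `[H]/N=[C:4](\C)[N+:2](=O)[C:1]([O-:9])=[CH2:8]>>[H]/N=[C:4](\C)[O:9][C:1](=[CH2:8])[N:2]=O`. The steps of one class all share one pattern of changing bonds between the same elements; in this step a carbon-oxygen bond forms and a carbon-nitrogen bond breaks; the members are steps that start from one molecule, taken from a public data set and computed anew. The sorting looks at the changing bonds and at which of them share an atom, at nothing beyond in the molecule; the members hold up to 10 non-hydrogen atoms.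

The reactant is one open chain of eight non-hydrogen atoms with no ring. Its two formal charges stand on N2 and O9, and both of these atoms are bonded to C1. In the drawing, C4 and O9 are three bonds apart, and the path between them runs through N2 and C1. The new C4-O9 bond links these two atoms, and the C4-N2 bond breaks in the same step. The product is an open chain as well and has no formal charge. O9 is now a neutral oxygen joining C4 and C1, C4 bears O9 in place of N2, and N2 is the nitrogen of a nitroso group on C1.

On geometries from B3LYP-D3(BJ)/def2-SVP throughout: electronic energies in the gas phase, with barriers from the minimum at the reactant end of the path. At B3LYP-D3(BJ)/def2-SVP this step's barrier is 21.3 kcal/mol, at ωB97M-V/def2-TZVP 18.4 kcal/mol: a move by -2.9 kcal/mol. In its class, 145 steps computed alike, the same change comes to +0.6 kcal/mol in the median and to between -2.4 kcal/mol and +2.8 kcal/mol in eight of ten: this step lies under the lower end of that span. The class's median move, +0.6 kcal/mol, is smaller than the allowance, so it is the allowance that counts; take the barrier at B3LYP-D3(BJ)/def2-SVP of a next step computed alike and add the median of its class; the barrier at ωB97M-V/def2-TZVP should lie within 3.0 kcal/mol of that: it held in eight of ten or more of these steps. Left as it stands, this step's 21.3 kcal/mol at B3LYP-D3(BJ)/def2-SVP lies 2.9 kcal/mol from its barrier at ωB97M-V/def2-TZVP; adding the median gives 21.9 kcal/mol and leaves 3.5 kcal/mol: outside the allowance; here the barrier at B3LYP-D3(BJ)/def2-SVP taken as it is lies nearer than the sum. This step is itself among the 145 steps counted.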